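`COC(OC)[n:2]1[n:4][n:7][c:5](-c2ccccc2)[n:6]1`

Look at the ring on the left before anything else. It has five atoms, four nitrogens and one carbon. N2 carries a carbon with two methoxy groups on it, C5 carries a phenyl ring, and N6 stands between them, bonded to both. N4 and N7 carry no substituent at all. Here is the reaction as drawn: `COC(OC)[n:2]1[n:4][n:7][c:5](-c2ccccc2)[n:6]1>>COC(OC)[N-:2][N+:6]#[C:5]c1ccccc1.[N:4]#[N:7]`.

The step drawn here, read from left to right, is a loss of dinitrogen from a 2,5-disubstituted tetrazole to a nitrile imine.

What has to happen to the ring? Two bonds break, C5-N7 and N2-N4. That frees N4 and N7, which leave as dinitrogen, and N4-N7 is drawn as a triple bond on the right. C5-N6 is drawn as a triple bond there too. The phenyl ring stays on C5, the carbon with its two methoxy groups stays on N2, and the drawing puts a formal negative charge on N2 and a formal positive charge on N6.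

Between these two sides lies a saddle point, and it was optimised, with the minima on both sides, at B3LYP-D3(BJ)/def2-SVP in the gas phase. Every other level you meet in this case is a single point on those structures. What is open? How high is the barrier at each level, and how far apart do the numbers lie?

Barriers are counted from the reactant at its lowest located minimum; unless something else is named they are given in electronic energy, in the gas phase, at B3LYP-D3(BJ)/def2-SVP. Your starting number is a 40.2 kcal/mol barrier in electronic energy above the reactant at its lowest located minimum at B3LYP-D3(BJ)/def2-SVP in the gas phase. Next, on the same structures, you have a 39.0 kcal/mol barrier in electronic energy above the reactant at its lowest located minimum at B3LYP/6-31G(d)//B3LYP-D3(BJ)/def2-SVP in the gas phase. Keep that basis set, add the dispersion term, and you have a 38.6 kcal/mol barrier in electronic energy above the reactant at its lowest located minimum at B3LYP-D3(BJ)/6-31G(d)//B3LYP-D3(BJ)/def2-SVP in the gas phase. Change functional and basis set at once, and the calculation gives a 47.0 kcal/mol barrier in electronic energy above the reactant at its lowest located minimum at ωB97M-V/def2-TZVP//B3LYP-D3(BJ)/def2-SVP in the gas phase.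

Now the two sides of the reaction. What separates them? You start from a reaction energy of 21.2 kcal/mol in electronic energy between the separate, relaxed molecules of the two sides at B3LYP-D3(BJ)/def2-SVP in the gas phase. Next comes a reaction energy of 18.1 kcal/mol in electronic energy between the separate, relaxed molecules of the two sides at B3LYP/6-31G(d)//B3LYP-D3(BJ)/def2-SVP in the gas phase. With the dispersion term in that basis set, you have a reaction energy of 22.0 kcal/mol in electronic energy between the separate, relaxed molecules of the two sides at B3LYP-D3(BJ)/6-31G(d)//B3LYP-D3(BJ)/def2-SVP in the gas phase. The remaining level gives a reaction energy of 21.3 kcal/mol in electronic energy between the separate, relaxed molecules of the two sides at ωB97M-V/def2-TZVP//B3LYP-D3(BJ)/def2-SVP in the gas phase.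

Back to the barrier, then, and to the distance of each level from the geometry's own. How large is each shift? Set against B3LYP-D3(BJ)/def2-SVP, B3LYP/6-31G(d)//B3LYP-D3(BJ)/def2-SVP lowers the barrier, counted from the reactant at its lowest located minimum, by 1.2 kcal/mol, both in electronic energy in the gas phase. Take the next level in the same way: set against B3LYP-D3(BJ)/def2-SVP, B3LYP-D3(BJ)/6-31G(d)//B3LYP-D3(BJ)/def2-SVP lowers the barrier, counted from the reactant at its lowest located minimum, by 1.6 kcal/mol, both in electronic energy in the gas phase. And for the remaining one, set against B3LYP-D3(BJ)/def2-SVP, ωB97M-V/def2-TZVP//B3LYP-D3(BJ)/def2-SVP raises the barrier, counted from the reactant at its lowest located minimum, by 6.8 kcal/mol, both in electronic energy in the gas phase.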